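I start at the reactant end, where every bond still stands as drawn. The whole reaction is `C=C[N:9]=[N+:1]=[N-:8].C[C:2](C)=[CH:3]C1OCCO1>>C=C[N:9]1[N:1]=[N:8][C@H:3](C2OCCO2)[C:2]1(C)C`. The step drawn here, read from left to right, is a 1,3-dipolar cycloaddition of an azide to an alkene.

I take the azide: `C=C[N:9]=[N+:1]=[N-:8]`. A vinyl group stands on N9. N9 is double-bonded to N1, and N1 is double-bonded to the terminal N8. N1 carries the positive formal charge and N8 the negative one, and the molecule is neutral overall. Now the alkene: `C[C:2](C)=[CH:3]C1OCCO1`. C2 and C3 share the double bond. C2 bears two methyl groups. C3 bears one hydrogen and a ring substituent. That substituent ring has five atoms, two of them oxygen.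

Next I read the product: `C=C[N:9]1[N:1]=[N:8][C@H:3](C2OCCO2)[C:2]1(C)C`. Its new ring has five atoms. I settle the connections. C2 is joined to N9, and C3 is joined to N8. Two new bonds form, N9-C2 and N8-C3. C2-C3 drops to a single bond. N9-N1 drops to a single bond as well. N9 keeps its vinyl group, C2 keeps both methyl groups, and C3 keeps its hydrogen and its ring substituent. C3 is a stereocentre as drawn. Neither N1 nor N8 bears a formal charge in the drawn product.

Two things are open to me: the place of the transition state and the height of the barrier. I fix my terms now.

Here the level is B3LYP-D3(BJ)/def2-SVP in the gas phase, energies are told in electronic energy and a barrier is measured from the complex of the two partners, save where something else is named. The bond orders are of Wiberg's kind, in the IAO basis and the charges are IAO charges.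

I follow the path from here. Where does the transition state lie? 40% of the stretch of the path in which the bonds change lies before the transition state. The atoms to watch are N9 with C2 on one side and N8 with C3 on the other. 40% of the way along the stretch of the path in which the bonds change, the electronic energy at B3LYP-D3(BJ)/def2-SVP in the gas phase lies 19.1 kcal/mol above the complex of the two partners; N9-C2 measures 2.22 Å (bond order 0.27), N8-C3 measures 2.14 Å (0.35).

How high is the barrier? The calculation gives a barrier that comes to 19.1 kcal/mol in electronic energy above the complex of the two partners at B3LYP-D3(BJ)/def2-SVP in the gas phase. Beside it stands a barrier that comes to 24.5 kcal/mol in electronic energy above the complex of the two partners at ωB97M-V/def2-TZVP//B3LYP-D3(BJ)/def2-SVP in the gas phase.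

How far have the bond changes come at the transition state? Judged by how far the bond changes have come at the transition state, 32% on average (under 40% early, over 60% late), the transition state is early; the per cent of the stretch says where it lies on the way, which is another measure. The path has a single stage.

I go on along the path and look again at the same four atoms: N9, C2, N8 and C3. 98% of the way along the stretch of the path in which the bonds change, the electronic energy at B3LYP-D3(BJ)/def2-SVP in the gas phase lies 12.1 kcal/mol below the complex of the two partners; N9-C2 measures 1.64 Å (bond order 0.85), N8-C3 measures 1.53 Å (0.95). The point at 98% of that stretch is not the path's end: its energy stands 10.3 kcal/mol above the minimum at the product end of the path. The calculation finds a reaction energy that comes to -22.4 kcal/mol in electronic energy between the minima at the two ends of the path at B3LYP-D3(BJ)/def2-SVP in the gas phase.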